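The methyl member: `C[CH:9]=[N+:2]=[N-:6].Clc1ccccc1C[C:3]#[CH:7]>>C[C@@H:9]1[N:2]=[N:6][CH:7]=[C:3]1Cc1ccccc1Cl`

The hydrogen member: `[CH2:9]=[N+:2]=[N-:6].Clc1ccccc1C[C:3]#[CH:7]>>Clc1ccccc1C[C:3]1=[CH:7][N:6]=[N:2][CH2:9]1`

The two reactions shown share their class: either one, taken from left to right as drawn, is a 1,3-dipolar cycloaddition of a diazo compound to an alkyne.

Both members use the same alkyne: a terminal triple bond between C3 and C7, with a hydrogen on C7 and, on C3, a methylene that links it to a benzene ring with chlorine ortho to that link. On the left-hand side of each reaction, this alkyne stands beside a diazo compound, a chain of C9, N2 and N6, with a formal plus charge on N2 and a formal minus charge on N6. On the right-hand side of each stands one molecule, a five-membered ring of C9, N2, N6, C7 and C3, and those formal charges are absent. The right-hand side has two new bonds, C9-C3 and N6-C7. C9-N2 drops to a single bond. C3-C7 drops to a double bond.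

The one group that is changed sits on C9: a methyl group in the methyl member, a hydrogen in the hydrogen member. C9 is itself an atom whose bonds change, and the group stands directly on it on both sides: on the left on the diazo carbon, on the right on the ring carbon bonded to N2 and C3.

Lower means more negative or less positive, and a lower member is named only where the two differ by more than 1.0 kcal/mol; the four reaction energies are electronic energies, computed for the gas phase; the four numbers rest on the structures optimised at B3LYP-D3(BJ)/def2-SVP; both reaction energies are defined alike: the difference between the separate, relaxed molecules of the two sides, with the left-hand side subtracted.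

At M06-2X/def2-TZVP the methyl member shows a reaction energy of -53.2 kcal/mol, the hydrogen member one of -51.8 kcal/mol; the two differ by 1.4 kcal/mol, with the methyl member the lower.

At ωB97M-V/def2-TZVP, -58.7 kcal/mol is computed as the reaction energy of the methyl member, -56.5 kcal/mol as that of the hydrogen member; the methyl member's reaction energy is the lower of the two, by 2.2 kcal/mol.

On paper, the hydrogen member's reaction forwards and the methyl member's backwards add up to an exchange, whose energy is the hydrogen member's reaction energy less the methyl member's.

From M06-2X/def2-TZVP to ωB97M-V/def2-TZVP, -5.5 kcal/mol is the shift of the methyl member's reaction energy and -4.7 kcal/mol that of the hydrogen member's; with its sign, the difference is +1.4 kcal/mol before and +2.2 kcal/mol after the change, 0.8 kcal/mol apart.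

From 491 reactions of this class 566 pairs were formed and counted: 0.4 kcal/mol is the median size of a difference's change, 5.2 kcal/mol that of a reaction energy's shift; in eight pairs out of ten the change is 0.7 kcal/mol or less; a lower member can be named at M06-2X/def2-TZVP in 446 pairs: at ωB97M-V/def2-TZVP the same member is lower in 436, the other in none, and the call is too close in 10; this pair was itself counted for the class.

On a further pair from this class, take the difference as it stands at M06-2X/def2-TZVP and use that value at ωB97M-V/def2-TZVP: eight pairs out of ten stay within 0.7 kcal/mol; the lower member stays the lower in 436 of 446 pairs that can be ranked; a difference changes by 0.4 kcal/mol in the median, a reaction energy on its own shifts by 5.2 kcal/mol: at least twice as much; agreement between the two settings is counted; the accuracy of either level is a separate matter.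

This pair's own difference changes by 0.8 kcal/mol between the two settings, outside the rule's 0.7 kcal/mol; the ranking is the same both times: the methyl member lies lower at M06-2X/def2-TZVP and at ωB97M-V/def2-TZVP.

How often such an estimate holds was counted on some computed cases of the class; for further cases it may hold less often.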